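As drawn, the azomethine ylide `CC/[CH:8]=[N+:1](\C)[CH2-:6]` has N1 at its centre, carrying a methyl group and a formal positive charge. Its two ends differ: C8 bears an ethyl group and one hydrogen, whereas C6 is a methylene end with the formal negative charge. The terminal alkyne `C1CC1[C:4]#[CH:3]` is unsymmetrical as well: C4 bears a cyclopropyl group and C3 a single hydrogen.

Each carbon of the alkyne can bond to either end of the ylide, and the fork is a matter of pairing. On the substituted carbon at substituted carbon path, drawn as `CC/[CH:8]=[N+:1](\C)[CH2-:6].C1CC1[C:4]#[CH:3]>>CC[C@@H:8]1[N:1](C)[CH2:6][CH:3]=[C:4]1C1CC1`, C8-C4 forms and C6-C3 forms, giving `CC[C@H]1C(C2CC2)=CCN1C`. On the substituted carbon at unsubstituted carbon path, drawn as `CC/[CH:8]=[N+:1](\C)[CH2-:6].C1CC1[C:4]#[CH:3]>>CC[C@@H:8]1[N:1](C)[CH2:6][C:4](C2CC2)=[CH:3]1`, C8-C3 forms and C6-C4 forms, giving `CC[C@H:8]1[CH:3]=[C:4](C2CC2)[CH2:6][N:1]1C`. The two products are isomers, and each holds a ring of five atoms that contains N1, C6, C8 and both alkyne carbons, with a double bond left between C3 and C4. C8-N1 drops to a single bond on each path. In the product of the substituted carbon at substituted carbon path, C8 and C4 are ring neighbours, so the carbons bearing the ethyl group and the cyclopropyl group are directly bonded. In the other product, C3 stands between these two carbons.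

The forecaster thought that any electronic preference for pairing C6 with C3 would be small. It reasoned that C8 with its ethyl group would press against C4 with its cyclopropyl ring on the substituted carbon at substituted carbon path. The forecaster argued that the two groups would lie across the ring from each other on the other path. It judged that this relief would outweigh the weak electronic bias. The forecaster expected that the substituted carbon at unsubstituted carbon path would have the lower barrier.

Unless something else is named, an energy here is an electronic energy at ωB97M-V/def2-TZVP on geometries from B3LYP-D3(BJ)/def2-SVP in the gas phase and a barrier is counted from the separated molecules. The blind forecast that the substituted carbon at unsubstituted carbon path would have the lower barrier does not hold: the barrier in electronic energy above the separated molecules at ωB97M-V/def2-TZVP//B3LYP-D3(BJ)/def2-SVP in the gas phase on the substituted carbon at substituted carbon path, -1.4 kcal/mol, and that on the substituted carbon at unsubstituted carbon path, -1.1 kcal/mol, are about the same.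

The forming bonds at each saddle point come next, and on each path the reacting atoms form a ring of five atoms. Take the path that pairs C8 with C4. C8-C4 at the transition state of the substituted carbon at substituted carbon path, 2.59 Å, is longer than C6-C3, 2.54 Å. By bond order is meant the Wiberg bond order in the IAO basis, at B3LYP-D3(BJ)/def2-SVP. At the transition state of the substituted carbon at substituted carbon path, C6-C3 and C8-C4 are about equally far along. Then the path that pairs C8 with C3. C8-C3 at the transition state of the substituted carbon at unsubstituted carbon path, 2.54 Å, is shorter than C6-C4, 2.59 Å. C8-C3 and C6-C4 are about equally far along at the transition state of the substituted carbon at unsubstituted carbon path.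

Now the two saddle points side by side in energy. The barrier in electronic energy above the separated molecules at ωB97M-V/def2-TZVP//B3LYP-D3(BJ)/def2-SVP in the gas phase of the substituted carbon at unsubstituted carbon path and that of the substituted carbon at substituted carbon path lie 0.3 kcal/mol apart, which counts as about the same. The substituted carbon at substituted carbon path and the substituted carbon at unsubstituted carbon path lie too close to name a winner.

What remains is the character of the two structures. The transition state is early in both paths, and the two paths are about the same in the mean share of their change in bond order that the two forming bonds have made and the synchronicity, all at the transition state.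

Beyond the saddle points lie the two isomeric rings, and with them the energy of the whole ring closure. The reaction energy in electronic energy between the separate, relaxed molecules of the two sides at ωB97M-V/def2-TZVP//B3LYP-D3(BJ)/def2-SVP in the gas phase on the substituted carbon at substituted carbon path, -92.2 kcal/mol, and that on the substituted carbon at unsubstituted carbon path, -92.1 kcal/mol, are about the same.

One further pair of barriers comes from the method used for the geometries. The barrier in electronic energy above the separated molecules at B3LYP-D3(BJ)/def2-SVP in the gas phase on the substituted carbon at substituted carbon path, -3.3 kcal/mol, and that on the substituted carbon at unsubstituted carbon path, -3.0 kcal/mol, are about the same.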